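Start with the bonds, and read them from the drawing: `C[N+:3](=[CH2:5])[C-:9](C(=O)CC#N)[C:7](CC#N)=[O:1]>>C[N:3]1[CH2:5][O:1][C:7](CC#N)=[C:9]1C(=O)CC#N`. C5-O1 forms, and it is the one new bond; no bond breaks outright. Now look at the rest of the ring. N3-C5 drops to a single bond, C7-O1 drops to a single bond, and C9-C7 rises to a double bond. Check the formal charges too: the left side carries a positive charge on N3 and a negative charge on C9, and the right side carries none. The product has a ring of five atoms, with one nitrogen and one oxygen in it. The step drawn here, read from left to right, is a ring closure of an acyl azomethine ylide to a 4-oxazoline.

So what do you want to know about this closure? How high is its barrier? From which point do you count it? Does the number stay put when you change the method or the surroundings? Where does the step end up? Let us fix the terms before any energy appears: unless something else is named, an energy here is an electronic energy at ωB97M-V/def2-TZVP on geometries from B3LYP-D3(BJ)/def2-SVP in the gas phase, and a barrier is counted from the reactant at its lowest located minimum.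

How high, then? The ring closure has a barrier of 3.0 kcal/mol in electronic energy above the reactant at its lowest located minimum at ωB97M-V/def2-TZVP//B3LYP-D3(BJ)/def2-SVP in the gas phase. Is there another place to count from? Yes: the minimum at the reactant end of the path is a starting point of its own. From that minimum, the same saddle point has a barrier of 2.5 kcal/mol in electronic energy above the minimum at the reactant end of the path at ωB97M-V/def2-TZVP//B3LYP-D3(BJ)/def2-SVP in the gas phase.

Now hold the structures still and swap the method. Keeping the structures of the saddle point and of the minima on both sides as B3LYP-D3(BJ)/def2-SVP gave them, the barrier in electronic energy above the reactant at its lowest located minimum in the gas phase is 3.4 kcal/mol at B3LYP-D3(BJ)/def2-SVP, 5.7 kcal/mol at M06-2X/6-311+G(d,p), 5.5 kcal/mol at M06-2X/def2-TZVP, 2.3 kcal/mol at PBE0-D3(BJ)/def2-SVP and 3.0 kcal/mol at ωB97M-V/def2-TZVP. How do these compare with the level that supplied the geometries? Go through them one at a time. In electronic energy in the gas phase, the change from B3LYP-D3(BJ)/def2-SVP to M06-2X/6-311+G(d,p)//B3LYP-D3(BJ)/def2-SVP raises the barrier, counted from the reactant at its lowest located minimum, by 2.3 kcal/mol. Next, in electronic energy in the gas phase, the change from B3LYP-D3(BJ)/def2-SVP to M06-2X/def2-TZVP//B3LYP-D3(BJ)/def2-SVP raises the barrier, counted from the reactant at its lowest located minimum, by 2.1 kcal/mol. And in the opposite direction, in electronic energy in the gas phase, the change from B3LYP-D3(BJ)/def2-SVP to PBE0-D3(BJ)/def2-SVP//B3LYP-D3(BJ)/def2-SVP lowers the barrier, counted from the reactant at its lowest located minimum, by 1.1 kcal/mol.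

One more question on the number itself: does a surrounding medium move it? Going from the gas phase to a conductor-like polarizable continuum model of acetonitrile at B3LYP-D3(BJ)/def2-SVP, in electronic energy, moves the barrier, counted from the reactant at its lowest located minimum, by 0.1 kcal/mol, which counts as about the same, and going from the gas phase to the SMD (solvation model based on density) continuum model of acetonitrile at B3LYP-D3(BJ)/def2-SVP, in electronic energy, moves the barrier, counted from the reactant at its lowest located minimum, by 0.8 kcal/mol, which counts as about the same. Then the second medium: going from the gas phase to a conductor-like polarizable continuum model of toluene at B3LYP-D3(BJ)/def2-SVP, in electronic energy, moves the barrier, counted from the reactant at its lowest located minimum, by 0.0 kcal/mol, which counts as about the same, and going from the gas phase to the SMD (solvation model based on density) continuum model of toluene at B3LYP-D3(BJ)/def2-SVP, in electronic energy, moves the barrier, counted from the reactant at its lowest located minimum, by 0.6 kcal/mol, which counts as about the same.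

Where does the step lead? The closure has a -6.1 kcal/mol reaction energy in electronic energy between the minima at the two ends of the path at B3LYP-D3(BJ)/def2-SVP in the gas phase. The step shows a -10.8 kcal/mol reaction energy in electronic energy between the minima at the two ends of the path at ωB97M-V/def2-TZVP//B3LYP-D3(BJ)/def2-SVP in the gas phase.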